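What is the barrier of the step `FC(F)(F)c1cccc([N:6]=[N+:9]=[N-:2])c1.C[C:7]#[CH:1]>>C[c:7]1[n:6](-c2cccc(C(F)(F)F)c2)[n:9][n:2][cH:1]1`, and on which choices does its number depend?

N6 of the azide carries the aryl ring, and the trifluoromethyl group stands meta to N6 on that ring. N9 stands between N6 and N2, and N2 is the free end of the azide. On the alkyne, C7 carries the methyl group and C1 carries a hydrogen. Two bonds must form, N6-C7 and N2-C1. The product has a ring of five atoms, with the methyl group and the aryl ring on the neighbouring atoms C7 and N6. The step drawn here, read from left to right, is a 1,3-dipolar cycloaddition of an azide to an alkyne.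

The forecaster reasoned that the azide would be only weakly polarised and the alkyne a poor partner, so both frontier-orbital gaps should be large. The forecaster judged the effect of the trifluoromethyl group through the meta position to be modest. The forecaster expected the methyl group on C7 to raise the barrier further. The forecaster also reasoned that the step should be strongly exothermic because two pi bonds become two sigma bonds and the azide gives up its high-energy cumulated character.

For the numbers that follow, unless something else is named, an energy here is an electronic energy at ωB97M-V/def2-TZVP on geometries from B3LYP-D3(BJ)/def2-SVP in the gas phase and a barrier is counted from the separated molecules. The calculation gives a barrier that comes to 19.9 kcal/mol above the separated molecules, in electronic energy at ωB97M-V/def2-TZVP//B3LYP-D3(BJ)/def2-SVP in the gas phase. On the height of this barrier, the blind forecast of 26.5 kcal/mol for the barrier in electronic energy above the separated molecules at ωB97M-V/def2-TZVP//B3LYP-D3(BJ)/def2-SVP in the gas phase was 6.6 kcal/mol too high.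

The kind of energy comes next. Zero-point energy brings a barrier that comes to 20.8 kcal/mol above the separated molecules, in electronic energy with zero-point energy at ωB97M-V/def2-TZVP//B3LYP-D3(BJ)/def2-SVP in the gas phase. Enthalpy gives a barrier that comes to 20.2 kcal/mol above the separated molecules, in enthalpy at ωB97M-V/def2-TZVP//B3LYP-D3(BJ)/def2-SVP in the gas phase. The quantity that enters the rate of a step is the difference between the saddle point and the reactants with the thermal terms counted at a given temperature. The harmonic treatment yields a barrier that comes to 31.9 kcal/mol above the separated molecules, in free energy (harmonic, 1 atm) at ωB97M-V/def2-TZVP//B3LYP-D3(BJ)/def2-SVP in the gas phase. The treatment of low modes gives a barrier that comes to 32.7 kcal/mol above the separated molecules, in free energy (low modes after Grimme, 1 atm) at ωB97M-V/def2-TZVP//B3LYP-D3(BJ)/def2-SVP in the gas phase. The change of standard state brings a barrier that comes to 30.0 kcal/mol above the separated molecules, in free energy (harmonic, 1 M) at ωB97M-V/def2-TZVP//B3LYP-D3(BJ)/def2-SVP in the gas phase. With both treatments in place the calculation has a barrier that comes to 30.8 kcal/mol above the separated molecules, in free energy (low modes after Grimme, 1 M) at ωB97M-V/def2-TZVP//B3LYP-D3(BJ)/def2-SVP in the gas phase.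

The level of theory is the remaining choice. One set of structures, the saddle point and the minima on both sides as optimised at B3LYP-D3(BJ)/def2-SVP, gives a barrier in electronic energy above the separated molecules in the gas phase of 13.8 kcal/mol at B3LYP-D3(BJ)/def2-SVP, 17.6 kcal/mol at B3LYP/6-31G(d), 17.8 kcal/mol at M06-2X/6-31G(d), 19.1 kcal/mol at ωB97X-D/6-311+G(d,p) and 19.9 kcal/mol at ωB97M-V/def2-TZVP. Taken one at a time, set against B3LYP-D3(BJ)/def2-SVP, B3LYP/6-31G(d)//B3LYP-D3(BJ)/def2-SVP raises the barrier, counted from the separated molecules, by 3.8 kcal/mol; both barriers are in electronic energy in the gas phase. Next, set against B3LYP-D3(BJ)/def2-SVP, M06-2X/6-31G(d)//B3LYP-D3(BJ)/def2-SVP raises the barrier, counted from the separated molecules, by 4.0 kcal/mol; both barriers are in electronic energy in the gas phase. Lastly, set against B3LYP-D3(BJ)/def2-SVP, ωB97X-D/6-311+G(d,p)//B3LYP-D3(BJ)/def2-SVP raises the barrier, counted from the separated molecules, by 5.3 kcal/mol; both barriers are in electronic energy in the gas phase.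

The path ends at a reaction energy that comes to -65.4 kcal/mol between the minima at the two ends of the path, in electronic energy at ωB97M-V/def2-TZVP//B3LYP-D3(BJ)/def2-SVP in the gas phase. The same path also has a reaction energy that comes to -63.1 kcal/mol between the minima at the two ends of the path, in electronic energy at B3LYP-D3(BJ)/def2-SVP in the gas phase. The two sides stand at a reaction energy that comes to -70.3 kcal/mol between the separate, relaxed molecules of the two sides, in electronic energy at ωB97M-V/def2-TZVP//B3LYP-D3(BJ)/def2-SVP in the gas phase. The blind forecast of -55.0 kcal/mol for the reaction energy in electronic energy between the separate, relaxed molecules of the two sides at ωB97M-V/def2-TZVP//B3LYP-D3(BJ)/def2-SVP in the gas phase was 15.3 kcal/mol too high.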